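Start with what the drawing tells you. Here is the azide, `Clc1cccc([N:5]=[N+:4]=[N-:2])c1`. Its chain of three nitrogens runs N5, N4, N2: N5 carries the chlorinated benzene ring, N4 sits in the middle and N2 stands at the free end. Here is its partner, `C1C[CH:8]=[CH:7]O1`, a five-membered ring with one oxygen in it. Its double bond joins C7 and C8. C7 bears the ring oxygen directly, and C8 has a ring methylene group beside it.

What can these two do? Each end of the azide chain can meet either end of the double bond, and that gives two ways round. Path 1 is drawn as `Clc1cccc([N:5]=[N+:4]=[N-:2])c1.C1C[CH:8]=[CH:7]O1>>Clc1cccc([N:5]2[N:4]=[N:2][C@H:7]3OCC[C@@H:8]23)c1`. On it N5-C8 forms and N2-C7 forms. Path 2 is drawn as `Clc1cccc([N:5]=[N+:4]=[N-:2])c1.C1C[CH:8]=[CH:7]O1>>Clc1cccc([N:5]2[N:4]=[N:2][C@@H:8]3CCO[C@H:7]23)c1`. On it N5-C7 forms and N2-C8 forms. Both paths share the rest of the drawn change: the old double bond between C7 and C8 drops to a single bond, N5-N4 drops to a single bond, and the reacting atoms form a ring of five atoms at the transition state. The products differ in one point you can see at once. On path 2 the carbon holding the aryl-bearing nitrogen also holds the ring oxygen, and on path 1 it holds the ring methylene group.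

Which way round should the azide lie? A forecaster working from the structures alone would look to the polarity of the partners. The forecaster reasoned that the ring oxygen pushes electron density onto C8. It reasoned that C8 would be the nucleophilic end of the double bond and that C7 would be the electron-poor end. The forecaster argued that N2 would be the electrophilic end of the azide. It thought that the matched pairing would be N2 with C8 and N5 with C7, the pairing of path 2. Path 1 would put N2 on C7, and that mismatch should raise the barrier. The forecaster expected that path 2 would have the lower barrier, and it guessed a definite size for the gap.

One convention first: here the level is ωB97M-V/def2-TZVP//B3LYP-D3(BJ)/def2-SVP in the gas phase, energies are told in electronic energy and a barrier is measured from the separated molecules, save where something else is named. The blind forecast that path 2 would have the lower barrier holds: the barrier in electronic energy above the separated molecules at ωB97M-V/def2-TZVP//B3LYP-D3(BJ)/def2-SVP in the gas phase on path 1, 19.7 kcal/mol, is higher than that on path 2, 15.9 kcal/mol. On the size of the gap, the blind forecast of 4.0 kcal/mol for the gap by which path 2 would lie below the other, both barriers taken in electronic energy above the separated molecules at ωB97M-V/def2-TZVP//B3LYP-D3(BJ)/def2-SVP in the gas phase, came out 0.2 kcal/mol too large, which counts as a hit. Stated for the two paths, path 2 is favoured over path 1, of the paths computed, and the barrier in electronic energy above the separated molecules at ωB97M-V/def2-TZVP//B3LYP-D3(BJ)/def2-SVP in the gas phase of path 2 lies 3.8 kcal/mol below that of path 1.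

What about the other end of each path, the products? In the calculation, the reaction energy in electronic energy between the separate, relaxed molecules of the two sides at ωB97M-V/def2-TZVP//B3LYP-D3(BJ)/def2-SVP in the gas phase on path 2, -37.6 kcal/mol, is lower than that on path 1, -34.5 kcal/mol. You can also set a second pair of barriers beside the first: the barrier in electronic energy above the separated molecules at B3LYP-D3(BJ)/def2-SVP in the gas phase on path 2, 8.8 kcal/mol, is lower than that on path 1, 13.2 kcal/mol.

Now to the transition states. For these, the bond orders are of Wiberg's kind, in the IAO basis and the charges are IAO charges, at B3LYP-D3(BJ)/def2-SVP. The transition state is early in both paths. The two paths are about the same in the mean share of their change in bond order that the two forming bonds have made and the charge on N2, all at the transition state.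

Where do the two part? The synchronicity at the transition state of path 2, 0.71, is smaller than that at the transition state of path 1, 0.94, and at the transition state of path 2, N5-C7 is less advanced than N2-C8. Now look at the nitrogen that carries the benzene ring: the charge on N5 at the transition state of path 1, -0.19 e, is more positive than that at the transition state of path 2, -0.23 e.

Which way does the barrier go with the charge on N5 at the transition state?

In this pair the lower barrier in electronic energy above the separated molecules at ωB97M-V/def2-TZVP//B3LYP-D3(BJ)/def2-SVP in the gas phase goes with the more negative charge on N5 at the transition state.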